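`[Ru:3]<-1(=[CH:1]c2ccc(F)cc2)(<-[CH2:2]=[CH:4]1c1oc2c(n1)cccc2)([Cl])([Cl])<-[C]1N(CCN1c1c(C)cc(cc1C)C)c1c(cc(C)cc1C)C`

The organic partner is an alkene, C2-C4, in which C2 carries only hydrogen atoms and C4 carries a benzoxazolyl group, and both carbons are held on Ru3 in the ruthenium benzylidene complex `[Ru:3]<-1(=[CH:1]c2ccc(F)cc2)(<-[CH2:2]=[CH:4]1c1oc2c(n1)cccc2)([Cl])([Cl])<-[C]1N(CCN1c1c(C)cc(cc1C)C)c1c(cc(C)cc1C)C>>[Ru:3]1(<-[C]2N(c3c(C)cc(C)cc3C)CCN2c2c(C)cc(C)cc2C)([Cl])([C@@H:4](c2oc3ccccc3n2)[CH2:2][C@@H:1]1c1ccc(F)cc1)[Cl]`. The benzoxazolyl group is joined to C4 through the ring carbon that lies between its oxygen and its nitrogen, and its oxazole ring is fused to a benzene ring. The remaining carbon in play, C1, is the carbene carbon of the benzylidene: it is double-bonded to Ru3 and bears a hydrogen atom and a para-fluorophenyl group. The step is a cycloaddition of a bound alkene to a ruthenium-carbon double bond. The ligands on Ru3 at the start include a dimesityl imidazolidinylidene carbene and two chloride ligands. Each mesityl ring sits on a nitrogen of the carbene ring, and the carbene carbon of this ligand stays on Ru3 in both drawings. Behind both energies and geometries stands OrbMol v2 (a neural network potential); OrbMol v2 imitates ωB97M-V/def2-TZVPD, and a small network trained at that level on like steps corrected energies and geometries alike. In the drawing C1-C2 forms; the side-on hold of the alkene gives way to a bond from C4 to Ru3. The drawing of the end shows a ruthenacyclobutane: Ru3, C1, C2 and C4 form the ring, the para-fluorophenyl group stays on C1, the benzoxazolyl group stays on C4, and C2 is a methylene carbon between them. C1 and C4 are drawn as stereocentres. Which spin state does the complex hold along the way? The complex was treated as a singlet throughout. Does C2, drawn bonded to C1 and C4 in the ring, keep any contact with the metal? The drawing leaves it out, but at the end C2 is in contact with Ru3. Ru3-C2 passes from 2.25 Å at the saddle to 2.22 Å at the end. How far has the new bond progressed at the transition state, and how firmly does the metal hold C4 there? C1-C2 goes from 2.01 Å in the transition state to 1.61 Å at the end. Ru3-C4 passes from 2.11 Å at the transition state to 1.97 Å at the end. What becomes of the metal-carbene bond and the alkene bond on the way? At the start Ru3-C1 is 1.84 Å, at the transition state 1.87 Å, at the end 1.96 Å. At the start C4-C2 is 1.36 Å, at the transition state 1.42 Å, at the end 1.54 Å. How does the angle between C1 and C4 at Ru3 move along the step? At the transition state the angle C1-Ru3-C4 comes to 95°; it is 108° at the start and 86° at the end. What does the step cost in energy, and what does it return? Numbers mean gas-phase electronic energy, measured from the starting minimum. The step passes over a saddle point 1.7 kcal/mol above the start. The path was followed from a single initial conformer. The end lies at -0.9 kcal/mol against the start, which counts as level. Zero-point energy is left out of the electronic energies. In one direction, forward or back, the barrier lies near the error of the method.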